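Ring-opening pair, notes for later. Structures as drawn, methoxycarbonyl member: `COC(=O)[C:2]1=[CH:4][CH:6]=[CH:9][C:7](C)(C)[S:3]1>>COC(=O)[C:2](/[CH:4]=[CH:6]\[CH:9]=[C:7](C)C)=[S:3]`. Ethoxy member: `CCO[C:2]1=[CH:4][CH:6]=[CH:9][C:7](C)(C)[S:3]1>>CCO[C:2](/[CH:4]=[CH:6]\[CH:9]=[C:7](C)C)=[S:3]`. Both start from a six-membered ring holding one sulfur and five carbons. C7 carries two methyl groups and is bonded to S3. C2 is the other ring neighbour of S3 and carries the group that varies. Everything else in the two drawings is identical.

S3-C7 breaks, and it is the one bond drawn as breaking. S3-C2 rises to a double bond. C7-C9 rises to a double bond. C6-C4 rises to a double bond. C4-C2 drops to a single bond. C9-C6 drops to a single bond. What comes out is an open chain with a double bond from C2 to sulfur at one end and the two methyl groups on C7 at the other. The changed group stands on neither atom of the breaking bond. It stands on C2, one atom along from S3, on a carbon that gains a double bond to sulfur.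

From the structures one would expect this position to matter directly, with C2 turning into a thiocarbonyl carbon along the path. The forecaster reasoned that the oxygen lone pair of the ethoxy group would push into the developing bond from C2 to S3. That help should be weak in the ring and should grow along the path. The forecaster argued that the ester would sit poorly on a carbon becoming the positive end of a polarized thiocarbonyl. The ester should also conjugate with the C2-C4 double bond in the closed ring and should stabilise the reactant more than the transition state. The forecaster concluded that the ethoxy member would have the lower barrier and guessed a size for the gap.

The setting, unless another is named: electronic energy, ωB97M-V/def2-TZVP//B3LYP-D3(BJ)/def2-SVP, the gas phase, with a barrier measured from the reactant at its lowest located minimum. The blind forecast that the ethoxy member would have the lower barrier holds: the barrier in electronic energy above the reactant at its lowest located minimum at ωB97M-V/def2-TZVP//B3LYP-D3(BJ)/def2-SVP in the gas phase for the ethoxy member, 25.4 kcal/mol, is lower than that for the methoxycarbonyl member, 34.2 kcal/mol. Between the two members, the barrier in electronic energy above the reactant at its lowest located minimum at ωB97M-V/def2-TZVP//B3LYP-D3(BJ)/def2-SVP in the gas phase of the methoxycarbonyl member lies 8.8 kcal/mol above that of the ethoxy member. On the size of that gap, the blind forecast of 3.0 kcal/mol for the gap by which the ethoxy member would lie below the other, both barriers taken in electronic energy above the reactant at its lowest located minimum at ωB97M-V/def2-TZVP//B3LYP-D3(BJ)/def2-SVP in the gas phase, came out 5.8 kcal/mol too small.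

Now the two transition states, one bond at a time. The charges are IAO charges and the bond orders are of Wiberg's kind, in the IAO basis, at B3LYP-D3(BJ)/def2-SVP. The varied group stands one atom from S3. The bond to ask about is S3-C7. The share of its change in bond order that S3-C7 has made at the transition state of the ethoxy member, 60%, is smaller than that at the transition state of the methoxycarbonyl member, 77%. Where does that place the saddle point on the path? The transition state is late in both members.

Next, the two atoms of that bond. On the sulfur end, the charge on S3 at the transition state of the ethoxy member, -0.15 e, is more negative than that at the transition state of the methoxycarbonyl member, -0.06 e. On the carbon end, the charge on C7 at the transition state of the ethoxy member, 0.13 e, and that at the transition state of the methoxycarbonyl member, 0.13 e, are about the same.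

Then the far side of the barrier, the two open chains. The reaction energy in electronic energy between the reactant and the product, each at its lowest located minimum at ωB97M-V/def2-TZVP//B3LYP-D3(BJ)/def2-SVP in the gas phase for the ethoxy member, 5.5 kcal/mol, is lower than that for the methoxycarbonyl member, 23.9 kcal/mol. For the geometry's own level, the barrier in electronic energy above the reactant at its lowest located minimum at B3LYP-D3(BJ)/def2-SVP in the gas phase for the methoxycarbonyl member, 26.4 kcal/mol, is higher than that for the ethoxy member, 16.4 kcal/mol.

Does the share of its change in bond order at S3-C7 go along with the barrier here?

In this pair the lower barrier in electronic energy above the reactant at its lowest located minimum at ωB97M-V/def2-TZVP//B3LYP-D3(BJ)/def2-SVP in the gas phase goes with the smaller share of its change in bond order that S3-C7 has made at the transition state.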